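Ring to watch: at the saddle point of `F[C:6]([CH:3]=[CH2:9])=[CH2:4].C/[CH:2]=[CH:8]/C=O>>C[C@H:2]1[CH2:4][C:6](F)=[CH:3][CH2:9][C@@H:8]1C=O` the six reacting atoms C2, C4, C6, C3, C9 and C8 form a ring. The step drawn here, read from left to right, is a Diels-Alder reaction. The diene is `[CH2:9]=[CH:3][C:6](=[CH2:4])F`, a chain of four carbons C4, C6, C3 and C9, with the double bonds C6-C4 and C9-C3 at its ends and the single bond C3-C6 between them. C4 and C9 are methylene ends, C3 carries one hydrogen, and C6 carries the fluorine. The dienophile is `C/[CH:2]=[CH:8]/C=O`, an aldehyde whose double bond C8-C2 is drawn trans: C2 bears a methyl group and one hydrogen, C8 bears the formyl group and one hydrogen. Two bonds form, C9-C8 and C4-C2. C9-C3, C6-C4 and C8-C2 each drop to a single bond, and C3-C6 rises to a double bond. The product `C[C@H:2]1[CH2:4][C:6](F)=[CH:3][CH2:9][C@@H:8]1C=O` is a six-membered carbocycle whose one ring double bond is C3-C6, with fluorine on C6, the methyl group on C2 and the formyl group on C8. The transition state is exo, with formyl as the reference group, and s-cis at the carbonyl group on C8. The two barriers told here count from the separated molecules; in this class two molecules meet at the saddle point; all at B3LYP-D3(BJ)/def2-SVP, geometries and harmonic frequencies too, as ideal gases at 298.15 K and 1 atm each. The Gibbs free energy of activation is the electronic barrier plus the changes in zero-point energy and thermal enthalpy, plus the entropy term, which is minus the temperature times the change in entropy. For this step the calculation gives 12.3 kcal/mol in electronic energy and 27.3 kcal/mol in free energy: its correction is +15.0 kcal/mol. +14.0 kcal/mol is the entropy term by itself: where two molecules moved and turned freely, one unit does so at the saddle point, and the rest has become vibration. 3,917 steps of the class are counted: their median correction is +15.0 kcal/mol, and four of five run from +14.2 kcal/mol to +15.8 kcal/mol; this step's correction lies inside that range. With 15.0 kcal/mol added, the electronic barrier met the barrier in free energy within 0.8 kcal/mol in at least four of five counted steps; the same serves for a further step of the class. Here: 12.3 kcal/mol plus 15.0 kcal/mol makes 27.3 kcal/mol, against 27.3 kcal/mol computed: 0.0 kcal/mol apart, inside the margin.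

How often such an estimate holds was counted on some computed cases of the class; for further cases it may hold less often.

On the same geometries the more reliable ωB97M-V/def2-TZVP gives this step an electronic barrier of 19.4 kcal/mol.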